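`C=[C:1]=[C:5](C)[C:9](C)(N)[OH:2]`

Which groups sit on the reacting atoms? C9 carries a methyl group, an amino group and the hydroxyl group of O2; C5 carries a methyl group; C1 stands between C5 and a methylene end: `C=[C:1]=[C:5](C)[C:9](C)(N)[OH:2]>>C=[C:1]([OH:2])/[C:5](C)=[C:9](/C)N`. The class of this step gathers steps that start from one molecule, drawn from two public data sets and recomputed at one level, in each of which, as here, a carbon-oxygen bond forms, a carbon-oxygen bond breaks, a carbon-carbon single bond becomes a double bond and a carbon-carbon double bond becomes a single bond. Of a structure only the changing bonds, and which of them have an atom in common, decide on membership; 10 non-hydrogen atoms is the largest member's size.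

What is the reactant? It is an allene, with C1 as the central carbon of two cumulated double bonds. C9 is joined to C5 by a single bond and bears no hydrogen. With nitrogen and oxygen on that one carbon, the molecule is also a hemiaminal.

Which bonds change? C1-O2 forms and C9-O2 breaks. C1-C5 drops to a single bond, and C5-C9 rises to a double bond. The carbon that gives up O2 and the carbon that takes it up are both neighbours of C5.

Where do these changes meet? At the saddle point the reacting atoms O2, C1, C5 and C9 form a ring of four atoms.

What is the product? It is a conjugated diene, an enol at C1, which now bears the hydroxyl group, and an enamine at C9, where the amino group stands on the new double bond.

Both barriers count from the minimum at the reactant end of the path, at B3LYP-D3(BJ)/def2-SVP in the gas phase, with geometries and harmonic frequencies of that level; in this class one molecule passes through the saddle point. The zero-point energy is the vibrational energy left at absolute zero; the saddle point's share less the starting point's is added to the electronic barrier. The electronic barrier of this step, 51.1 kcal/mol, becomes 48.9 kcal/mol with zero-point energy: the correction amounts to -2.2 kcal/mol. 284 steps of the class are counted: their median correction is -2.5 kcal/mol, and four of five run from -3.2 kcal/mol to -1.6 kcal/mol; this step's correction lies inside that range. A margin of 0.9 kcal/mol around the electronic barrier less 2.5 kcal/mol took in at least four in five of these steps: keep it for a further step. Applied here the rule yields 48.6 kcal/mol, the calculation 48.9 kcal/mol; that leaves 0.3 kcal/mol, which is inside the margin.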